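Let us start with what the forecaster had on the board and what was kept from it. It had the two drawn molecules, the list of bonds that change, and the question. It had no energy, no length, no bond order from any calculation. We put the same drawing up for ourselves: `Clc1cccc([C:8]#[N+:9][O-:5])c1.COC(=O)[C:7]#[C:3]C(F)(F)F>>COC(=O)[c:7]1[c:8](-c2cccc(Cl)c2)[n:9][o:5][c:3]1C(F)(F)F`. To fix the names, partner A is `[O-:5][N+:9]#[C:8]c1cccc(Cl)c1`, which bears O5, C8 and N9, and partner B is `COC(=O)[C:7]#[C:3]C(F)(F)F`, which bears C3 and C7.

What can we read off the drawing? In partner A the atoms C8, N9 and O5 stand in a row, with the chlorophenyl ring on C8, a formal positive charge on N9 and a formal negative charge on O5. In partner B the triple bond runs from C7 to C3, with the methyl ester group on C7 and the trifluoromethyl group on C3. Two bonds form: C8-C7 is a new bond, and O5-C3 is a new bond. With them a ring of five atoms closes, and in the product that ring holds O5, N9, C8, C7 and C3.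

Now the reasoning from the structures alone. The forecaster pictured both new bonds being made in one step. It reasoned that the two groups on the alkyne should make partner B hungry for electrons. It thought that partner A would be the giving side, with its filled orbital meeting the empty orbital of the alkyne. The forecaster argued that such polarisation on both sides should keep the barrier low for this kind of addition. For the geometry, the forecaster assumed that the carbon end of the three-atom unit would overlap the better of the two ends, so it expected the carbon-carbon contact to be the shorter one at the saddle point and the carbon-oxygen contact the longer. It thought that the pairing of the oxygen with the carbon next to the trifluoromethyl group would make that difference smaller, but it expected the difference to remain. Finally, the forecaster reasoned that a very stable ring product should release a great deal of energy, and that the transition state should therefore come early, with both new bonds still long.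

So much for the whiteboard guesswork; we turn to the optimised saddle point, where the reacting atoms form a ring of five atoms. We take the carbon-carbon contact, and the calculation places C8-C7 at 2.28 Å at the transition state. The forecast of 2.20 Å for C8-C7 was 0.08 Å too short, which counts as a hit. Across the ring, the other contact appears as O5-C3 at 2.13 Å. On this oxygen end, the forecast of 2.32 Å for O5-C3 was 0.19 Å too long. The guess that the carbon-carbon contact would be the shorter one did not hold: the carbon-oxygen contact is the shorter. For scale, the finished ring has C8-C7 at 1.45 Å at the product end of the path and O5-C3 at 1.33 Å.

How far along are the bonds themselves? One word on terms: by bond order is meant the Wiberg bond order in the IAO basis, by charge the IAO charge, at B3LYP-D3(BJ)/def2-SVP. Counted that way, C8-C7 has made 19% of its change in bond order at the transition state, and O5-C3 has made 21% of its change in bond order. Set side by side, the bond order of C8-C7 at the transition state, 0.23, and that of O5-C3, 0.26, are about the same. The saddle point also carries a synchronicity of 0.94 at the transition state, and the path has a single stage. As to where on the path this point lies, the blind forecast that the transition state would be early holds: this is an early transition state.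

We can also ask which way the electrons go. For the frontier orbitals, the gap from the HOMO of partner A to the LUMO of partner B at B3LYP-D3(BJ)/def2-SVP, 4.6 eV, is smaller than the gap from the HOMO of partner B to the LUMO of partner A at B3LYP-D3(BJ)/def2-SVP, 6.6 eV. In the charges, partner A has given up 0.10 e of charge at the transition state.

That leaves the energies, and a convention comes with them: barriers are counted from the complex of the two partners; unless something else is named they are given in electronic energy, in the gas phase, at B3LYP-D3(BJ)/def2-TZVP//B3LYP-D3(BJ)/def2-SVP. Across the whole step we find a reaction energy in electronic energy between the minima at the two ends of the path at B3LYP-D3(BJ)/def2-TZVP//B3LYP-D3(BJ)/def2-SVP in the gas phase that comes to -69.6 kcal/mol. The climb to the saddle point comes out as a barrier of 13.7 kcal/mol in electronic energy above the complex of the two partners at B3LYP-D3(BJ)/def2-TZVP//B3LYP-D3(BJ)/def2-SVP in the gas phase. Against that figure, the blind forecast of 11.5 kcal/mol for the barrier in electronic energy above the complex of the two partners at B3LYP-D3(BJ)/def2-TZVP//B3LYP-D3(BJ)/def2-SVP in the gas phase was 2.2 kcal/mol too low. For steps of this kind the more reliable ωB97M-V/def2-TZVP puts the reaction energy about 10 kcal/mol lower than B3LYP-D3(BJ)/def2-TZVP does, which would make it about -80 kcal/mol for this step.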